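`COCc1ccc(-[c:6]2[n:5][s:3][c:2](=O)[o:7]2)o1>>COCc1ccc([C:6]#[N+:5][S-:3])o1.O=[C:2]=[O:7]`

`O=[c:2]1[o:7][c:6](-c2ccc(-c3cc(F)cc(F)c3)o2)[n:5][s:3]1>>O=[C:2]=[O:7].Fc1cc(F)cc(-c2ccc([C:6]#[N+:5][S-:3])o2)c1`

As drawn, from left to right, either reaction is a loss of carbon dioxide from a 1,3,4-oxathiazol-2-one to a nitrile sulfide.

Both the methoxymethyl member and the 3,5-difluorophenyl member contain one five-membered ring of five labelled atoms, C2, S3, N5, C6 and O7. In this ring, S3 is bonded to N5 and C2, and O7 is bonded to C2 and C6. C2 also carries an exocyclic carbonyl oxygen. C6 carries a furan ring through one of the two furan carbons bonded to the furan oxygen. In each reaction, two ring bonds break: C6-O7 and S3-C2. C2-O7 rises to a double bond, and C6-N5 becomes the triple bond of the drawn product. The changed group stands on the other furan carbon bonded to the furan oxygen. This carbon is neither a reacting atom nor an atom next to one; the furan lies between the group and C6. In the methoxymethyl member, the group is a methylene carbon bearing a methoxy oxygen. In the 3,5-difluorophenyl member, it is a benzene ring with two fluorine atoms, attached directly to the furan. Each reaction gives two products. One is carbon dioxide, made up of C2, O7 and the former carbonyl oxygen. The other is a furan that keeps its changed group and has a linear chain of C6, N5 and S3, drawn with a positive charge on N5 and a negative charge on S3.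

The geometries come from the gas phase for both media; electronic energy and the level B3LYP-D3(BJ)/def2-SVP apply to every barrier here; at 1.0 kcal/mol or less a gap counts as too close to call; either member's barrier starts from the reactant at its lowest located minimum. In the gas phase, the methoxymethyl member has a barrier of 34.9 kcal/mol and the 3,5-difluorophenyl member one of 35.4 kcal/mol; at 0.5 kcal/mol apart the two are too close to call. The barriers in a conductor-like polarizable continuum model of acetonitrile are 34.0 kcal/mol for the methoxymethyl member and 35.4 kcal/mol for the 3,5-difluorophenyl member; the methoxymethyl member's is the lower by 1.4 kcal/mol. Set against the gas phase, the conductor-like model of acetonitrile moves the methoxymethyl member's barrier by -0.9 kcal/mol and the 3,5-difluorophenyl member's by 0.0 kcal/mol; taken as the 3,5-difluorophenyl member's barrier less the methoxymethyl member's, the gap is +0.5 kcal/mol in the gas phase and +1.4 kcal/mol in the conductor-like model of acetonitrile, a move of 0.9 kcal/mol. For the 189 pairs counted in this class, which 157 reactions make up, the sizes of the moves have these medians: 1.1 kcal/mol for a barrier, 0.5 kcal/mol for a gap; for eight of ten gaps the move is 1.3 kcal/mol or less; among the 73 pairs with a called gap in the gas phase the order is the same in the conductor-like model of acetonitrile for 51, the other way round for none and too close to call for 22; this pair is among those counted. Turning to a further pair of the class, carry the gap over from the gas phase to the conductor-like model of acetonitrile unchanged and allow 1.3 kcal/mol, which covers eight cases of ten; a barrier by itself moves by 1.1 kcal/mol in the median, at least twice as far as a gap (0.5 kcal/mol); none of these numbers says how accurate the continuum model is. This pair's gap moves by 0.9 kcal/mol, within the allowance of 1.3 kcal/mol; the order of the two is too close to call in the gas phase and called in the conductor-like model of acetonitrile, with the methoxymethyl member the lower.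

How often such an estimate holds was counted on some computed cases of the class; for further cases it may hold less often.

On the same geometries the more reliable ωB97M-V/def2-TZVP gives gas-phase barriers of 42.6 kcal/mol for the methoxymethyl member and 43.9 kcal/mol for the 3,5-difluorophenyl member.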